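Question: how does the allyl group of `[CH2:9]=[CH:12][CH2:10][O:4][c:8]1[cH:5][cH:7][cH:2][cH:6][c:13]1C(=O)OC` move from O4 to the ring carbon C5, where along the path does the transition state lie, and how high is the barrier?

Start with what the drawn structures show. The reactant, with labels `COC(=O)[c:13]1[c:8]([O:4][CH2:10][CH:12]=[CH2:9])[cH:5][cH:7][cH:2][cH:6]1`, is a benzene ring that carries an allyloxy group on C8 and a methyl ester group on the neighbouring carbon C13. On the other side of C8 stands C5, which bears only a hydrogen. The allyl chain runs from O4 through the methylene carbon C10 and the middle carbon C12 to the terminal methylene carbon C9. In the product, `COC(=O)[C:13]1=[CH:6][CH:2]=[CH:7][C@@H:5]([CH2:9][CH:12]=[CH2:10])[C:8]1=[O:4]`, the chain is attached through C9. The new bond is C5-C9, and O4-C10 breaks. C8-O4 rises to a double bond, and so C8 becomes a ketone carbon. C10-C12 rises to a double bond, while C12-C9 drops to a single bond. C5 now has four single bonds, and the ring is a cyclohexadienone with the ester group still on C13. Six of the labelled atoms, namely C5, C8, O4, C10, C12 and C9, form a ring at the transition state, in a chair shape.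

What would one expect from these structures alone? The forecaster reasoned that the stabilisation of the benzene ring has to be paid for on the way to the dienone, so that the barrier should exceed that of a simple aliphatic analogue. The ester group was expected to change this only slightly, since the forecaster thought that it hinders C5 as the attacking terminus (a mistake in steric terms, as the ester stands meta to C5 and does not crowd it) and also stabilises the emerging dienone. The forecaster judged the carbon-oxygen bond polar and weak, and it reasoned that the cost to the ring is repaid only once the new carbon-carbon bond has developed. Cleavage was therefore expected to run ahead of bond formation. The forecaster argued that a step from a benzene ring to a dienone should have a late transition state. It pictured a single saddle with no plateau, so the path should run in one stage.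

Now the path itself, with two conventions: unless something else is named, an energy here is an electronic energy at B3LYP-D3(BJ)/def2-SVP in the gas phase, and a barrier is counted from the minimum at the reactant end of the path, and the bond orders are of Wiberg's kind, in the IAO basis. Look at the two ends of the allyl chain on the reactant side of the climb: 24% into the stretch of the path in which the bonds change, the electronic energy at B3LYP-D3(BJ)/def2-SVP in the gas phase stands at 23.3 kcal/mol above the minimum at the reactant end of the path; C5-C9 is 2.48 Å long (bond order 0.11), O4-C10 is 1.81 Å long (0.63). The next thing to look at is the top of the profile, with the same two bonds in view: 54% into that stretch the energy stands at 31.1 kcal/mol; C5-C9 is 2.22 Å long (bond order 0.36), O4-C10 is 2.15 Å long (0.27). This top corresponds to a barrier of 31.1 kcal/mol in electronic energy above the minimum at the reactant end of the path at B3LYP-D3(BJ)/def2-SVP in the gas phase. On the same geometry, the second method yields a barrier of 37.6 kcal/mol in electronic energy above the minimum at the reactant end of the path at ωB97M-V/def2-TZVP//B3LYP-D3(BJ)/def2-SVP in the gas phase. As to the height, the blind forecast of 35.0 kcal/mol for the barrier in electronic energy above the minimum at the reactant end of the path at B3LYP-D3(BJ)/def2-SVP in the gas phase lies 3.9 kcal/mol over the calculated value. Concerning the sequence of the two bonds, the blind forecast that O4-C10 would change before C5-C9 along the path holds: along the path C5-C9 lags behind O4-C10. The forecast that the transition state would be late does not hold: judged by how far the bond changes have come, the transition state is central. For the course of the path as a whole, the forecast that the path would run in one stage holds: the path has a single stage.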